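`C[C@H:7](c1ccncc1)/[CH:8]=[CH:9]\[CH:1]=[CH2:3]`

A methyl group, a pyridine ring joined through the carbon opposite its nitrogen, and one hydrogen, H7, sit on C7, and the fourth substituent of this stereocentre is a chain of four carbons, C8, C9, C1 and C3. That chain is a conjugated diene: a double bond joins C8 and C9, a single bond joins C9 and C1, and a second double bond joins C1 to the terminal methylene carbon C3. C8, C9 and C1 each carry one hydrogen, and C7 is the one substituent on the chain. On the double bond between C8 and C9, C7 and C1 stand cis. Drawn with labels, the reaction is `C[C@H:7](c1ccncc1)/[CH:8]=[CH:9]\[CH:1]=[CH2:3]>>C/[C:7](c1ccncc1)=[CH:8]/[CH:9]=[CH:1]\[CH3:3]`. The step drawn here, read from left to right, is a [1,5]-sigmatropic hydrogen shift. H7 is the one atom that changes its partner: H7-C7 breaks and H7-C3 forms. The two carbons involved are the ends of a stretch of five, C7, C8, C9, C1 and C3. Along this stretch the double bonds change places. C7-C8 rises to a double bond, and C8-C9 drops to a single bond. C9-C1 rises to a double bond, and C1-C3 drops to a single bond. No bond between two carbons forms or breaks, so the carbon skeleton stays as it was drawn. The methyl group and the pyridine ring remain on C7, and the nitrogen of the ring takes no part in any change of bonding. In the product, C7 bears no hydrogen and is no longer a stereocentre; it is a diene terminus carrying the methyl group and the pyridine ring, with that methyl group trans to C9. C3 has become a methyl group holding the former H7, and it stands cis to C8 on the new double bond to C9's neighbour C1. In this class one molecule passes through the saddle point; level, geometries and harmonic frequencies: B3LYP-D3(BJ)/def2-SVP; an ideal gas, 298.15 K, 1 atm; barriers count from the reactant at its lowest located minimum. From electronic to Gibbs free energy a barrier adds three changes: zero-point energy, thermal enthalpy, and entropy times minus the temperature. A correction of -1.8 kcal/mol leads from 33.2 kcal/mol in electronic energy to 31.4 kcal/mol in free energy. In the 610 reactions counted for this class the median correction is -1.9 kcal/mol, four in five from -2.9 kcal/mol to -1.1 kcal/mol; here it lies inside that range. Among these reactions a correction of -1.9 kcal/mol brought the electronic barrier to the one in free energy, within a margin of 1.0 kcal/mol, in at least four cases in five. 33.2 kcal/mol less 1.9 kcal/mol leaves 31.3 kcal/mol; computed: 31.4 kcal/mol; the gap, 0.1 kcal/mol, lies inside the margin.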